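`C[Si](C)(C)O[C:8]1=[CH:4][C@@H:5](C)[S:6](=O)(=O)[CH2:9]1>>C[Si](C)(C)O[C:8](/[CH:4]=[CH:5]/C)=[CH2:9].O=[S:6]=O`

`C[C@@H:5]1[CH:4]=[C:8](c2ncco2)[CH2:9][S:6]1(=O)=O>>C/[CH:5]=[CH:4]/[C:8](c1ncco1)=[CH2:9].O=[S:6]=O`

The pair shown is made of two reactions of a single class: each time, from left to right as drawn, a cheletropic loss of sulfur dioxide from a 3-sulfolene to a diene.

The single change between the two structures is the group on C8: trimethylsiloxy in the trimethylsiloxy member, bound through its oxygen, and oxazol-2-yl in the oxazol-2-yl member, bound through a ring carbon. Each left-hand side is one molecule with a five-membered ring. That ring runs from C8 across a double bond to C4, then to C5, which bears a methyl group, then to S6, which bears two oxygens, then to the methylene carbon C9 and back to C8. Each right-hand side is two molecules: sulfur dioxide, which holds S6, and an open chain of C9, C8, C4 and C5. In both members, C5-S6 and C9-S6 are lost. C5-C4 rises to a double bond, drawn trans, and C8-C9 rises to a double bond. C4-C8 drops to a single bond. The changed group stands directly on an atom whose bonds change, on both sides of each reaction. On the left-hand side C8 carries it in the ring, next to C9, which is bonded to S6. On the right-hand side C8 carries it in the chain, between the two double bonds.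

At neither level is a structure relaxed again: reactants and products stand as optimised at B3LYP-D3(BJ)/def2-SVP; a reaction energy is, for both members, the difference between the separate, relaxed molecules of the two sides, left-hand side subtracted from right-hand side; reaction energies are ranked with their signs, the more negative being the lower, and not ranked at 1.0 kcal/mol or less apart; the reaction energies compared are electronic ones, for the gas phase.

At M06-2X/def2-TZVP the trimethylsiloxy member shows a reaction energy of 15.7 kcal/mol, the oxazol-2-yl member one of 18.6 kcal/mol: a difference of 2.9 kcal/mol, and the trimethylsiloxy member lies lower.

At ωB97M-V/def2-TZVP, 16.6 kcal/mol is computed as the reaction energy of the trimethylsiloxy member, 19.1 kcal/mol as that of the oxazol-2-yl member; the difference comes to 2.5 kcal/mol, and the lower value belongs to the trimethylsiloxy member.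

On paper, the oxazol-2-yl member's reaction forwards and the trimethylsiloxy member's backwards add up to an exchange, whose energy is the oxazol-2-yl member's reaction energy less the trimethylsiloxy member's.

On going from M06-2X/def2-TZVP to ωB97M-V/def2-TZVP the reaction energy of the trimethylsiloxy member shifts by +0.9 kcal/mol, the one of the oxazol-2-yl member by +0.5 kcal/mol; that takes the difference from +2.9 kcal/mol to +2.5 kcal/mol: a change of 0.4 kcal/mol.

For this class the count runs over 438 pairs, which draw on 294 reactions: the median shift of a reaction energy is 0.9 kcal/mol in size, the median change of a difference 0.2 kcal/mol; eight in ten differences change by 0.5 kcal/mol or less; a lower member can be named at M06-2X/def2-TZVP in 333 pairs: at ωB97M-V/def2-TZVP the same member is lower in 314, the other in none, and the call is too close in 19; this pair is one of the pairs counted for the class.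

Given a further pair from this class, take the difference at ωB97M-V/def2-TZVP to be its value at M06-2X/def2-TZVP: within 0.5 kcal/mol of that value eight times out of ten; of the 333 ranked pairs the ranking survives in 314; for a single reaction energy the median shift is 0.9 kcal/mol: at least twice a difference's 0.2 kcal/mol; agreement between the two settings is counted; the accuracy of either level is a separate matter.

Carried over unchanged, this pair's difference would be off by 0.4 kcal/mol, within the 0.5 kcal/mol allowed; the ranking is the same both times: the trimethylsiloxy member lies lower at M06-2X/def2-TZVP and at ωB97M-V/def2-TZVP.

How often such an estimate holds was counted on some computed cases of the class; for further cases it may hold less often.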